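Bonds to make in `CC(=O)[N-:4][N+:9](C)=[CH2:3].CN(C)[CH:7]=[CH2:1]>>CC(=O)[N:4]1[N:9](C)[CH2:3][C@H:7](N(C)C)[CH2:1]1`: C3-C7 and N4-C1. Bonds that are double as drawn and end up single: C3-N9 and C7-C1. The step drawn here, read from left to right, is a 1,3-dipolar cycloaddition of an azomethine imine to an alkene.

Now the partners, as drawn. The reacting unit of `[CH2:3]=[N+:9](C)[N-:4]C(C)=O` is the three-atom chain C3, N9, N4. C3 is a methylene carbon with two hydrogens, joined by its double bond to N9. N9 carries the formal positive charge and a methyl group. N4 carries the formal negative charge and an acetyl group, bonded to N4 through the carbonyl carbon. The two formal charges sit on neighbouring atoms, and the molecule as a whole is neutral.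

The other partner, `[CH2:1]=[CH:7]N(C)C`, is a two-carbon alkene. C7 bears one hydrogen and a dimethylamino group, attached through its nitrogen. C1 is a terminal methylene carbon with two hydrogens. Neither alkene carbon carries a formal charge.

The pairing joins the two ends of the chain to the two alkene carbons: C3 meets C7, and N4 meets C1. N4 and N9 stay bonded to each other throughout. The transition state of this step has the endo shape.

New in `CC(=O)[N:4]1[CH2:1][C@@H:7](N(C)C)[CH2:3][N:9]1C` is a five-membered ring with two adjacent nitrogens and three carbons. N4 now has three single bonds, to the acetyl carbon, N9 and C1. N9 has three single bonds too, to N4, its methyl group and C3, and both nitrogens are neutral. C7 is a ring carbon bearing one hydrogen and the dimethylamino group, and the product is drawn with a defined configuration at C7.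

Barriers from the separated molecules, in electronic energy, in the gas phase, on geometries optimised at B3LYP-D3(BJ)/def2-SVP. From B3LYP-D3(BJ)/def2-SVP to ωB97M-V/def2-TZVP this step's barrier goes from 13.9 kcal/mol to 19.4 kcal/mol: by +5.5 kcal/mol. Its class, 95 steps computed alike, has a median of +5.7 kcal/mol for that change, with eight of ten from +5.0 kcal/mol to +7.1 kcal/mol: this step lies inside that span. Add the class's median to a barrier at B3LYP-D3(BJ)/def2-SVP: in eight of ten or more of these steps the sum lay within 1.4 kcal/mol of the barrier at ωB97M-V/def2-TZVP; on a next step of the class allow for as much. This step's own sum, 19.6 kcal/mol, misses its barrier at ωB97M-V/def2-TZVP by 0.2 kcal/mol: within the allowance; taken as it is, the barrier at B3LYP-D3(BJ)/def2-SVP misses that at ωB97M-V/def2-TZVP by 5.5 kcal/mol; this step is itself among the 95 steps counted.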